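`C/[C:7](O)=[C:5](/O)N[CH:2]=[O:9]`

Four atoms carry every change in this step: C5, C7, O9 and C2, and at the saddle point these reacting atoms form a ring of four. How do they come to meet? The starting structure `C/[C:7](O)=[C:5](/O)N[CH:2]=[O:9]` is an open chain. C7 bears a methyl group and a hydroxyl group and is drawn with a double bond to C5. C5 bears a hydroxyl group of its own and a nitrogen, and that nitrogen holds the formyl carbon C2 with its oxygen O9. In the product `C[C:7]1(O)[O:9][CH:2]2N[C:5]21O` two bonds are new: C5-C2 forms and C7-O9 forms. C5-C7 drops to a single bond, and C2-O9 drops to a single bond as well. The nitrogen was joined to C5 and to C2 from the start, so the new carbon-carbon bond closes a three-membered ring as drawn, fused to the oxygen-containing ring beside it.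

What has to be known before any height is quoted for this passage? The convention, for one: what follows is electronic energy at B3LYP-D3(BJ)/def2-SVP in the gas phase wherever nothing else is named, with each barrier counted from the minimum at the reactant end of the path. The saddle point and the minima on both sides of it were optimised at B3LYP-D3(BJ)/def2-SVP, and every other level is a single point on those structures.

How high is the climb at the level that found the structures? The calculation gives an 81.2 kcal/mol barrier in electronic energy above the minimum at the reactant end of the path at B3LYP-D3(BJ)/def2-SVP in the gas phase. What remains when the dispersion term is left off? Then the result is an 81.8 kcal/mol barrier in electronic energy above the minimum at the reactant end of the path at B3LYP/def2-SVP//B3LYP-D3(BJ)/def2-SVP in the gas phase. And with the third level of the set? The single points there yield a 77.1 kcal/mol barrier in electronic energy above the minimum at the reactant end of the path at ωB97M-V/def2-TZVP//B3LYP-D3(BJ)/def2-SVP in the gas phase.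

Where does the path end in energy? For the geometry's own level the answer is a reaction energy of 43.9 kcal/mol in electronic energy between the minima at the two ends of the path at B3LYP-D3(BJ)/def2-SVP in the gas phase. The dispersion-free single points come to a reaction energy of 43.9 kcal/mol in electronic energy between the minima at the two ends of the path at B3LYP/def2-SVP//B3LYP-D3(BJ)/def2-SVP in the gas phase. The third level has a reaction energy of 37.1 kcal/mol in electronic energy between the minima at the two ends of the path at ωB97M-V/def2-TZVP//B3LYP-D3(BJ)/def2-SVP in the gas phase.

How much does the barrier move against the geometry's own level? As for dispersion, at B3LYP-D3(BJ)/def2-SVP, in electronic energy, the D3(BJ) dispersion term moves the barrier, counted from the minimum at the reactant end of the path, by 0.6 kcal/mol, which counts as about the same. As for the other change of level, going from B3LYP-D3(BJ)/def2-SVP to ωB97M-V/def2-TZVP//B3LYP-D3(BJ)/def2-SVP, in electronic energy in the gas phase, lowers the barrier, counted from the minimum at the reactant end of the path, by 4.1 kcal/mol.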